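How high is the barrier of the step below, and which different numbers can be quoted for its one saddle point? The reaction as drawn is `n1(C)cnc(c1)C(N(Cc1cccc(Cl)c1)C[C@@H]1[C@H]2C[N:7](C[C@H]21)C)=O.[CH2:4](C=C)[Br:2]>>C=C[CH2:4][N@+:7]1(C)C[C@@H]2[C@@H](CN(Cc3cccc(Cl)c3)C(=O)c3cn(C)cn3)[C@@H]2C1.[Br-:2]`. The substrate contains a five-membered ring fused to a three-membered ring. N7 is a ring nitrogen carrying a methyl group, with two ring methylene groups next to it. C4 is a methylene carbon carrying Br2 and a vinyl group. N7-C4 forms and C4-Br2 breaks, which gives N7 a formal positive charge and sets bromide apart as an ion. What happens here is a substitution of halide by a tertiary amine. Three questions are open. How high is the saddle point above the substrate and the allyl bromide taken apart? How does that number shift with the kind of energy? How does it shift with the zero of the count?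

Energies come next, and gas-phase electronic energy is meant, measured from the separate molecules, if nothing else is said. Behind energies and structures stands OrbMol v2 (a neural network potential). In the calculation this step has an 11.8 kcal/mol barrier above the isolated molecules, in electronic energy. The path was traced from one initial conformer.

The next matter is the kind of energy. In the treatment of low modes after Grimme, each vibration's entropy lies between that of a harmonic oscillator and that of a free rotor, the softer the vibration the closer to the rotor, while zero-point energy and enthalpy stay harmonic. With that treatment, free energy (low modes after Grimme, 1 atm and 298 K) instead of electronic energy raises the barrier measured from the separate molecules by 16.2 kcal/mol. The step then has a 28.0 kcal/mol barrier above the separated molecules, in free energy.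

From where is the barrier counted? A second zero exists, the minimum on the reactant side, where the two partners lie together. From the complex of the two partners the electronic barrier is 11.9 kcal/mol higher than from the isolated molecules. For this zero the computation yields a 23.7 kcal/mol barrier above the partners' complex, in electronic energy. Its free-energy counterpart is a 25.6 kcal/mol barrier above the complex of the two partners, in free energy. The potential was trained to match ωB97M-V in def2-TZVPD.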